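The bonds we have to make, in `CC[c:9]1o[cH:3][cH:6][cH:1]1.C1COC([CH:5]=[O:2])O1>>CC[C@@:9]12O[C@@H:3]([CH:6]=[CH:1]1)[C@H:5](C1OCCO1)[O:2]2`, are C3-C5 and C9-O2, both new. Alongside them, C5-O2 drops to a single bond, C1-C9 and C3-C6 each drop to a single bond, and C6-C1 rises to a double bond. C3 and C9 are the two ring carbons joined to the ring oxygen, and C5 and O2 are the two ends of the aldehyde group.

Now we change one thing. The ethyl group on C9 gives way to an acetamido group, in `CC(=O)N[c:9]1[cH:1][cH:6][cH:3]o1`, and the other reactant, `O=CC1OCCO1`, stays as it is. C9 gains a bond in this step: the change sits directly on a reacting atom. What does that do to the barrier? And what happens at each new bond, the one on C9 and the one on C3?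

Before we write any energy, we agree on terms: what follows is electronic energy at ωB97M-V/def2-TZVP on geometries from B3LYP-D3(BJ)/def2-SVP in the gas phase, with each barrier counted from the separated molecules, wherever nothing else is named. The members are compared by their exo transition states, and the endo ones are left out. In the calculation, from the ethyl member to the acetamido member the barrier in electronic energy above the separated molecules at ωB97M-V/def2-TZVP//B3LYP-D3(BJ)/def2-SVP in the gas phase goes down by 3.2 kcal/mol, from 16.6 kcal/mol to 13.4 kcal/mol.

Now we look at each transition state, one new bond at a time. The group stands on C9. The next bond to ask about is C9-O2. In the optimised structures, C9-O2 at the transition state of the ethyl member, 2.08 Å, is shorter than that bond at the transition state of the acetamido member, 2.18 Å. Then we walk across the ring oxygen to C3, the atom that pairs with C5. Here C3-C5 at the transition state of the acetamido member, 1.76 Å, is shorter than that bond at the transition state of the ethyl member, 1.84 Å.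

Next we want to follow bond orders, and bond orders are Wiberg bond orders in the IAO basis, at B3LYP-D3(BJ)/def2-SVP. Which of the two new bonds has come further in each member? C3-C5 is further along than C9-O2 at the transition state of the ethyl member, and C3-C5 is further along than C9-O2 at the transition state of the acetamido member. What about the pair on average? The mean share of their change in bond order that the two forming bonds have made at the transition state of the ethyl member, 50%, and that at the transition state of the acetamido member, 50%, are about the same. How evenly do the two bonds change? On that count, the synchronicity at the transition state of the acetamido member, 0.56, is smaller than that at the transition state of the ethyl member, 0.71. Where on the path does the saddle point sit? The transition state is central in both members.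

Where does the step end? At the end of the path, the reaction energy in electronic energy between the separate, relaxed molecules of the two sides at ωB97M-V/def2-TZVP//B3LYP-D3(BJ)/def2-SVP in the gas phase for the ethyl member, -5.3 kcal/mol, is higher than that for the acetamido member, -7.4 kcal/mol. Another pair of barriers belongs on the board: the barrier in electronic energy above the separated molecules at B3LYP-D3(BJ)/def2-SVP in the gas phase for the acetamido member, 9.8 kcal/mol, is lower than that for the ethyl member, 14.1 kcal/mol.

And does the C3-C5 distance at the transition state go along with the barrier here?

In this pair the lower barrier in electronic energy above the separated molecules at ωB97M-V/def2-TZVP//B3LYP-D3(BJ)/def2-SVP in the gas phase goes with the shorter C3-C5 distance at the transition state.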